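The drawn reaction is `C1(Cc2c(OC=1c1[c:4]c(c(O)c(c1)O)OC[CH:7]=[CH2:2])cc(O)cc2O)O[C@@H]1[C@H]([C@H]([C@@H]([C@@H](CO)O1)O)O)O>>C1(O[C@@H]2[C@H]([C@@H](O)[C@H](O)[C@H](O2)CO)O)Cc2c(cc(cc2O)O)OC=1c1[c:4]2[C@@H:7]([CH2:2])COc2c(c(c1)O)O`. In the reactant the unpaired electron stands on C4, an aromatic ring carbon that bears no hydrogen. One neighbour of C4 carries the allyloxy group; the other carries a six-membered oxygen ring, which holds a sugar through an oxygen atom on its double bond. Two hydroxy groups stand on the same aromatic ring, beyond the allyloxy carbon. The allyl chain runs from the ether oxygen through a methylene group to C7, the inner alkene carbon, and on to C2, the terminal one. Between the two drawings the C7-C4 bond forms and C2-C7 becomes single. No drawn bond breaks. In the product C7 is a ring atom, and the unpaired electron stands on C2, a methylene end outside the new ring. What happens here is a closure of a five-membered ring by an aryl radical at an allyl group.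

How long is the new contact at the saddle point, and how long is the alkene bond there? The reactant has C2-C7 at 1.32 Å at the reactant end of the path. The transition state shows C7-C4 measuring 2.34 Å at the saddle point beside C2-C7 at 1.34 Å at the transition state. The optimised product has C7-C4 of length 1.52 Å at the end of the path and a C2-C7 distance of 1.49 Å at the path's end.

How high is the barrier to this closure, and where does the step finish? Both geometries and energies were computed with OrbMol v2, a neural network potential. For the energies, gas-phase free energy (298 K, 1 atm, Grimme's treatment of low modes) is meant, counted from the path's first minimum. The computation shows a 4.1 kcal/mol barrier for the closure. The step finishes with a -34.0 kcal/mol reaction energy, from the first minimum to the last. The path was followed from a single initial conformer. The potential approximates ωB97M-V with def2-TZVPD.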